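`C[c:11]1[n:2][cH:10][cH:3][n:5][n:8]1.C/[CH:6]=[CH:9]/C=O>>C[C@@:11]12[N:2]=[CH:10][C@@H:3]([N:5]=[N:8]1)[C@H:9](C=O)[C@H:6]2C`

`c1ccc(-[c:11]2[n:2][cH:10][cH:3][n:5][n:8]2)cc1.C/[CH:6]=[CH:9]/C=O>>C[C@@H:6]1[C@@:11]2(c3ccccc3)[N:2]=[CH:10][C@H:3]([N:5]=[N:8]2)[C@H:9]1C=O`

Taken from left to right as drawn, each of the two reactions is a Diels-Alder reaction of an azine with an alkene or allene.

The single change between the two reactions is the group on C11: the methyl member has a methyl group there, the phenyl member a phenyl group. On the left-hand side of each reaction stand two molecules. One is a triazine, a six-membered ring of three carbon and three nitrogen atoms. The other is an unsaturated aldehyde. The triazine ring runs from C11 through N2, C10, C3, N5 and N8 back to C11. The aldehyde has a double bond C6-C9, with a methyl group on C6 and the formyl group on C9. On the right-hand side stands one bicyclic molecule. Two bonds form, C11-C6 and C3-C9. No connection between two atoms is gone; what is gone is the double bond C6-C9, which drops to a single bond. N8-N5 and N2-C10 each rise to a double bond. C11-N8, C11-N2, N5-C3 and C10-C3 drop to single bonds. C11 and C3 are now bridgeheads, joined by three bridges of two atoms each: N2 and C10, N8 and N5, C6 and C9. The varied group stands directly on C11, an atom whose bonds change, on both sides. On the left-hand side C11 is the ring carbon between N2 and N8; on the right-hand side it is a bridgehead bonded to N2, N8 and C6 besides the group.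

Neither the kind of energy nor the medium changes: each number is an electronic reaction energy in the gas phase; right-hand side less left-hand side, taken between the separate, relaxed molecules of the two sides: that is either member's reaction energy; the four numbers rest on the structures optimised at B3LYP-D3(BJ)/def2-SVP; two reaction energies within 1.0 kcal/mol of each other are too close to call; otherwise the more negative one is named as the lower. At B3LYP-D3(BJ)/def2-SVP the reaction energy of the methyl member is -8.4 kcal/mol and that of the phenyl member -4.9 kcal/mol; the difference comes to 3.5 kcal/mol, and the lower value belongs to the methyl member. The methyl member has a reaction energy of -13.5 kcal/mol at ωB97M-V/def2-TZVP, the phenyl member one of -11.6 kcal/mol; the two differ by 1.9 kcal/mol, with the methyl member the lower. Subtracting the methyl member's reaction energy from the phenyl member's gives the energy of a formal exchange: the phenyl member's reaction forwards, the methyl member's backwards. The shifts from B3LYP-D3(BJ)/def2-SVP to ωB97M-V/def2-TZVP are -5.1 kcal/mol (the methyl member) and -6.7 kcal/mol (the phenyl member); with its sign, the difference is +3.5 kcal/mol before and +1.9 kcal/mol after the change, 1.6 kcal/mol apart. For this class the count runs over 319 pairs, which draw on 277 reactions: a reaction energy shifts by 3.7 kcal/mol in the median, a difference by 0.6 kcal/mol (sizes only); eight in ten differences change by 1.2 kcal/mol at most; a lower member is named at B3LYP-D3(BJ)/def2-SVP in 233 pairs; at ωB97M-V/def2-TZVP that member stays lower in 198, gives way in 1, and the call is too close in 34; this pair is one of the pairs counted for the class. On a further pair from this class, carry the difference at B3LYP-D3(BJ)/def2-SVP over unchanged; eight times out of ten the difference at ωB97M-V/def2-TZVP lies within 1.2 kcal/mol of that; of the 233 ranked pairs the ranking survives in 198; a difference changes by 0.6 kcal/mol in the median, a reaction energy on its own shifts by 3.7 kcal/mol: at least twice as much; the 1.2 kcal/mol reflects how the differences scatter, not how accurate either level is. The rule, applied to this pair, misses by 1.6 kcal/mol, outside the 1.2 kcal/mol allowed; and the methyl member keeps the lower reaction energy from B3LYP-D3(BJ)/def2-SVP to ωB97M-V/def2-TZVP.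

How often such an estimate holds was counted on some computed cases of the class; for further cases it may hold less often.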